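`CO[C:5](=O)[CH-:7][N+:4](C)(C)[CH2:1][C:8](Cl)=[CH2:3]`

The carbanion carbon C7 of the ylide carries one hydrogen and the methyl ester group, attached through its carbonyl carbon C5, and it is bonded to the positively charged nitrogen N4 in the reaction drawn as `CO[C:5](=O)[CH-:7][N+:4](C)(C)[CH2:1][C:8](Cl)=[CH2:3]>>CO[C:5](=O)[C@H:7]([CH2:3][C:8](Cl)=[CH2:1])[N:4](C)C`. As drawn, from left to right, this step is a [2,3]-sigmatropic rearrangement of an allylic sulfonium or ammonium ylide. Apart from C7, N4 bears two methyl groups and the methylene carbon C1. C1 is bonded to C8, which bears the chlorine atom and is doubly bonded to the terminal methylene carbon C3. The negative charge on C7 and the positive charge on N4 stand on neighbouring atoms, so the reactant is neutral overall. In this step the C1-N4 bond breaks and the C3-C7 bond forms. The C3-C8 bond drops to a single bond, and the C8-C1 bond rises to a double bond. In the product `CO[C:5](=O)[C@H:7]([CH2:3][C:8](Cl)=[CH2:1])[N:4](C)C`, N4 is an uncharged tertiary amine nitrogen and C7 is a stereocentre bearing the new bond to C3, while C1 is now the terminal methylene carbon of the double bond to C8. Gas phase, electronic energies, barriers from the reactant at its lowest located minimum; the geometries come from B3LYP-D3(BJ)/def2-SVP. This step's barrier is 9.9 kcal/mol at B3LYP-D3(BJ)/def2-SVP and 15.8 kcal/mol at ωB97M-V/def2-TZVP: it moves by +5.9 kcal/mol. The median move among 67 steps of its class computed alike is +6.1 kcal/mol; the middle eight tenths reach from +4.2 kcal/mol to +8.8 kcal/mol: this step lies inside that span. On a next step computed alike the B3LYP-D3(BJ)/def2-SVP barrier and the class's median together estimate the barrier that ωB97M-V/def2-TZVP would give, allowance 2.7 kcal/mol: the sum lay that near in eight of ten or more of the steps counted. If nothing is added, this step's barrier at B3LYP-D3(BJ)/def2-SVP is 5.9 kcal/mol off the one at ωB97M-V/def2-TZVP; adding the median gives 16.0 kcal/mol and leaves 0.2 kcal/mol: within the allowance. This step is itself among the 67 steps counted.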